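`C[C:2](C)=[N+:3]=[N-:6].C/[CH:7]=[CH:1]/C>>C[C:2]1(C)[N:3]=[N:6][C@H:1](C)[C@H:7]1C`

`C[C:2](C)=[N+:3]=[N-:6].CS/[CH:1]=[CH:7]/C>>CS[C@@H:1]1[N:6]=[N:3][C:2](C)(C)[C@H:7]1C`

The two reactions drawn here belong to one class: read from left to right, each is a 1,3-dipolar cycloaddition of a diazo compound to an alkene.

The single change between the two structures lies on C1 of the alkene: the methyl member carries a methyl group there, and the methylthio member carries a methylthio group, attached through its sulfur. The rest is drawn alike. The diazo compound is the same in both reactions: C2 bears two methyl groups and is joined to the central nitrogen N3, which is joined in turn to the terminal nitrogen N6. N3 carries the formal positive charge and N6 the formal negative charge. Each alkene is drawn trans, with a methyl group on C7, and C7 is doubly bonded to C1. Two bonds form, C2-C7 and N6-C1, and none breaks. C2-N3 drops to a single bond and C7-C1 drops to a single bond. The changed group thus sits directly on a reacting atom, one that gains a bond. Each product is a ring of five atoms, C2, N3, N6, C1 and C7, with a double bond between N3 and N6. It has two methyl groups on C2 and one on C7, and C1 keeps the group of its member.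

Both media use one set of geometries, optimised in the gas phase; gaps of 1.0 kcal/mol or less are left uncalled; a barrier means, for both members, the height above the separated molecules; every barrier below is an electronic energy at B3LYP-D3(BJ)/def2-SVP.

For the methyl member the barrier in the gas phase is 12.2 kcal/mol, for the methylthio member it is 9.3 kcal/mol: the methylthio member has the lower barrier, by 2.9 kcal/mol.

In a conductor-like polarizable continuum model of acetonitrile the calculation gives 13.0 kcal/mol for the methyl member and 10.6 kcal/mol for the methylthio member: the methylthio member has the lower barrier, by 2.4 kcal/mol.

Set against the gas phase, the conductor-like model of acetonitrile moves the methyl member's barrier by +0.8 kcal/mol and the methylthio member's by +1.3 kcal/mol; the gap between the two, counted as the methylthio member's barrier less the methyl member's, changes from -2.9 kcal/mol to -2.4 kcal/mol, by 0.5 kcal/mol.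

Across 122 counted pairs of 141 reactions in this class, by size, the median move is 0.8 kcal/mol for a barrier and 0.5 kcal/mol for a gap, and eight gaps of ten move by 1.1 kcal/mol or less; where the gap is called in the gas phase, in 101 pairs, the order holds in the conductor-like model of acetonitrile in 96, turns in none and is too close to call in 5; this pair is among those counted.

Should a further pair of this class come up, the estimate of the gap in the conductor-like model of acetonitrile is the gap in the gas phase, to within 1.1 kcal/mol in eight cases of ten; a single barrier moves further, though by less than twice as much: 0.8 kcal/mol in the median against 0.5 kcal/mol; how true the continuum model is lies outside these numbers.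

Here the gap moves by 0.5 kcal/mol, which is within the allowance of 1.1 kcal/mol; the methylthio member has the lower barrier in the gas phase and in the conductor-like model of acetonitrile alike: the order holds.

How often such an estimate holds was counted on some computed cases of the class; for further cases it may hold less often.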